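Chlorobenzene rings stand at both ends of `c1c(ccc(c1)NC(C([C:5](=[O:1])[NH:3][c:2]1ccc(cc1)Cl)CCCC)=O)Cl`, molecule A, each tied through its nitrogen to a carbonyl, and both carbonyls hang on one central carbon that also carries a butyl chain. Now look at the rings of `c12[c:10](n(c(Cl)c1[C@H](CC2)NC(OCc1nn(C)cn1)=O)C)[C:8]([NH:7][c:9]1[cH:6]cc(F)c(c1)Cl)=[O:12]`, molecule B: a methyl triazole ring reaches through a carbamate to a saturated carbon ring, which is fused to a pyrrole ring bearing chlorine and a methyl on its nitrogen. C10 of that pyrrole holds the carbonyl carbon C8, and N7 leads on to a benzene ring with chlorine and fluorine. In each the step is a rotation around the carbon-nitrogen bond of an N-aryl amide. What is alike at the moving part? You see a carbonyl carbon holding an oxygen and a nitrogen, and that nitrogen holds a hydrogen and a benzene ring carbon. A neural network potential named OrbMol v2 provided both energies and geometries. What differs there? C5 holds an open-chain carbon with its butyl group, while C8 holds C10 of the pyrrole ring; the ring on N3 carries chlorine alone, and the ring on N7 carries chlorine and fluorine. The molecules differ in more than the groups next to the axis. Take molecule A. Where does the ring begin and end? In the first minimum C2 of molecule A stands on the side of O1, and in the second minimum H3 does. What happens along the axis? In the first minimum C5-N3 of molecule A is 1.36 Å, at the transition state 1.45 Å, in the second minimum 1.36 Å. Does anything else move? N3-C2 of molecule A turns as well on the way. How far up does the path go? The zero is the first minimum, in gas-phase electronic energy. You face a climb of 17.3 kcal/mol to the saddle point for molecule A. One starting conformer of each molecule was followed. Where does the path end? The second minimum of molecule A sits 1.2 kcal/mol above the first. OrbMol v2 was built to copy ωB97M-V in def2-TZVPD. Now turn to molecule B. Who holds the carbonyl side? The side of O12 of molecule B is held by C9 in the first minimum and by H7 in the second minimum. Follow the hydrogen on its way round. The torsion O12-C8-N7-H7 of molecule B moves from about 170° through 72° in the transition state to about 5°. Follow the ring carbon as well. The torsion O12-C8-N7-C9 of molecule B goes from about 0° in the first minimum to -59° at the saddle point and to about -155° in the second minimum. Where do they stand at the top? At the transition state C9 and H7 of molecule B straddle the carbonyl plane and lean toward O12. What does the axis do? C8-N7 of molecule B moves from 1.37 Å through 1.45 Å at the transition state to 1.38 Å. And the nitrogen itself? The sum of the three bond angles at N7 of molecule B goes from 360° in the first minimum to about 340° in the transition state and to 358° in the second minimum. What about the bond on the carbonyl's other side? At the saddle point C8-C10 of molecule B comes to 1.44 Å; it is 1.47 Å in the first minimum and 1.47 Å in the second minimum. How does the benzene ring sit meanwhile? The tilt about N7-C9, counted from flat, of molecule B goes from about 15° in the first minimum to about 35° at the saddle point and to about 30° in the second minimum. Which other bonds take part? A turn about C10-C8 of molecule B comes with the motion. N7-C9 of molecule B turns as well on the way. Now the energies: you reach a saddle point 12.1 kcal/mol above the start for molecule B, and you then have 9.2 kcal/mol for the reverse step of molecule B. The end of molecule B lies 2.9 kcal/mol above the start. Each molecule has a single located saddle point here, and more may exist. Which climb is the taller one? The barrier of molecule A is 5.2 kcal/mol higher than that of molecule B.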